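Notes to self on one cycloaddition with two alkenes. As drawn: `C/[N+:5]([CH2-:2])=[CH:1]\C.C[CH:3]=[CH2:6]>>C[N:5]1[CH2:2][C@H:3](C)[CH2:6][C@@H:1]1C`. The dipole `C/[N+:5]([CH2-:2])=[CH:1]\C` has a methyl group on N5 and a methyl group on C1, while C2 is a bare methylene end. The alkene `C[CH:3]=[CH2:6]` has a methylene end at C6 and a methyl group on C3. Two bonds form, C1-C6 and C2-C3, and the reacting atoms close a ring of five; both cases are endo. Second case: the same dipole with `COC[CH:3]=[CH2:6]`, where a methoxymethyl group stands on C3. The one change sits directly on an atom that gains a bond, with one carbon between the oxygen and C3.

The forecaster reasoned that the barrier would hang mainly on how easily the alkene accepts electron density at C3 and C6. A plain methyl group was thought to leave the alkene a rather unreactive partner. The forecaster argued that the ether oxygen would withdraw density through the intervening carbon. That pull should make C3 and C6 slightly more electrophilic and should trim the barrier. The endo arrangement should add a smaller effect in the same direction, from contact of the oxygen with the nitrogen region and from extra dispersion. The forecaster judged that the added size of the group would fall short of cancelling these gains. The forecaster expected the methoxymethyl member to have the lower barrier and guessed the size of the gap.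

Energies are given in electronic energy at ωB97M-V/def2-TZVP//B3LYP-D3(BJ)/def2-SVP in the gas phase and a barrier is counted from the separated molecules, unless something else is named. The blind forecast that the methoxymethyl member would have the lower barrier holds: the barrier in electronic energy above the separated molecules at ωB97M-V/def2-TZVP//B3LYP-D3(BJ)/def2-SVP in the gas phase for the methoxymethyl member, -3.9 kcal/mol, is lower than that for the methyl member, -1.1 kcal/mol. On the size of the gap, the blind forecast of 1.5 kcal/mol for the gap by which the methoxymethyl member would lie below the other, both barriers taken in electronic energy above the separated molecules at ωB97M-V/def2-TZVP//B3LYP-D3(BJ)/def2-SVP in the gas phase, came out 1.3 kcal/mol too small, which counts as a hit. Member against member, the barrier in electronic energy above the separated molecules at ωB97M-V/def2-TZVP//B3LYP-D3(BJ)/def2-SVP in the gas phase of the methoxymethyl member lies 2.8 kcal/mol below that of the methyl member.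

Now each transition state. The group stands on C3. The next bond to ask about is C2-C3, the new bond at that atom. In the optimised structures, C2-C3 at the transition state of the methyl member, 2.52 Å, is shorter than that bond at the transition state of the methoxymethyl member, 2.57 Å. Then each member on its own, C1-C6 against C2-C3. C1-C6 at the transition state of the methyl member, 2.53 Å, and C2-C3, 2.52 Å, are about the same, while C2-C3 at the transition state of the methoxymethyl member, 2.57 Å, is longer than C1-C6, 2.53 Å.

Next, how far each bond has come. Bond orders are Wiberg bond orders in the IAO basis, at B3LYP-D3(BJ)/def2-SVP. At the transition state of the methyl member, C2-C3 and C1-C6 are about equally far along, and at the transition state of the methoxymethyl member, C2-C3 and C1-C6 are about equally far along. The two members are about the same in the C1-C6 distance, the share of its change in bond order that C1-C6 has made and the share of its change in bond order that C2-C3 has made, all at the transition state. The transition state is early in both members.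

The products `C[C@@H]1C[C@H](C)N(C)C1` and `COC[C@@H]1C[C@H](C)N(C)C1` each carry a five-membered ring with nitrogen in it. For the energy of the whole step, the reaction energy in electronic energy between the separate, relaxed molecules of the two sides at ωB97M-V/def2-TZVP//B3LYP-D3(BJ)/def2-SVP in the gas phase for the methoxymethyl member, -79.8 kcal/mol, is lower than that for the methyl member, -77.8 kcal/mol.

One last comparison: the same two barriers at the level of the geometries. The barrier in electronic energy above the separated molecules at B3LYP-D3(BJ)/def2-SVP in the gas phase for the methoxymethyl member, -7.6 kcal/mol, is lower than that for the methyl member, -3.8 kcal/mol.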